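`[CH3:5][OH:7].COC[C:8](CC(C)C)=[O:1]>>[CH2:5]=[O:7].COC[C@H:8](CC(C)C)[OH:1]`

`[CH3:5][OH:7].COC[C:8](C(OC)OC)=[O:1]>>[CH2:5]=[O:7].COC[C@H:8](C(OC)OC)[OH:1]`

The two reactions drawn here belong to one class: read from left to right, each is an uncatalysed transfer of two hydrogens from an alcohol to a carbonyl group.

The single change between the two structures lies in one group of the ketone: the isobutyl member has an isobutyl group on C8, and the dimethoxymethyl member has on that same atom a dimethoxymethyl group, a carbon bearing two methoxy groups and one hydrogen. C8 is the carbonyl carbon and gains a bond in the reaction, so the varied group sits directly on a reacting atom. The other substituent on C8 is a methoxymethyl group in both members. The alcohol in both is methanol, with H5 on its carbon C5 and H7 on its oxygen O7. The ketone's carbonyl oxygen is O1. In both members two bonds form, H5-C8 and H7-O1, and two break, H5-C5 and O7-H7. In the same step, C5-O7 rises to a double bond and C8-O1 drops to a single bond. The products are formaldehyde and a secondary alcohol, which has the former H5 on C8 and the former H7 on O1 and is drawn with one defined configuration at C8.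

For either member a barrier is the height above the separated molecules; no lower barrier is named where the two lie within 1.0 kcal/mol; one set of geometries, from B3LYP-D3(BJ)/def2-SVP, serves both levels; the numbers compared are electronic energies in the gas phase.

At M06-2X/def2-TZVP one finds a barrier of 30.0 kcal/mol for the isobutyl member and of 27.0 kcal/mol for the dimethoxymethyl member, a gap of 3.0 kcal/mol with the dimethoxymethyl member as the lower.

At ωB97M-V/def2-TZVP the barrier is 31.3 kcal/mol for the isobutyl member and 28.8 kcal/mol for the dimethoxymethyl member; between the two lies a gap of 2.5 kcal/mol, the dimethoxymethyl member being the lower.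

The isobutyl member's barrier moves by +1.3 kcal/mol from M06-2X/def2-TZVP to ωB97M-V/def2-TZVP, the dimethoxymethyl member's by +1.8 kcal/mol; taken as the dimethoxymethyl member's barrier less the isobutyl member's, the gap is -3.0 kcal/mol at M06-2X/def2-TZVP and -2.5 kcal/mol at ωB97M-V/def2-TZVP, a move of 0.5 kcal/mol.

With 250 pairs of 226 reactions of this class counted, a barrier's move has a median size of 1.3 kcal/mol, a gap's move one of 0.2 kcal/mol, and eight of ten gaps move by no more than 0.3 kcal/mol; where the gap is called at M06-2X/def2-TZVP, in 124 pairs, the order holds at ωB97M-V/def2-TZVP in 112, turns in none and is too close to call in 12; this pair is one of those counted.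

For a further pair of this class, the gap at M06-2X/def2-TZVP carries over to ωB97M-V/def2-TZVP as it is, within 0.3 kcal/mol in eight cases of ten; against a gap's 0.2 kcal/mol, a barrier's own median move is 1.3 kcal/mol: twice as much or more; what is counted is how the change of level carries through a pair, not the error of either level.

The gap of this pair moves by 0.5 kcal/mol, which lies beyond the 0.3 kcal/mol of eight in ten; the order of the two holds, with the dimethoxymethyl member the lower at M06-2X/def2-TZVP as at ωB97M-V/def2-TZVP.

How often such an estimate holds was counted on some computed cases of the class; for further cases it may hold less often.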